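What changes between the two sides of this step, atom by atom?

Begin with the groups that sit on the reacting atoms, as drawn: `F[C:6]([CH:9]=[CH2:2])=[CH2:3].O=C/[CH:8]=[CH:1]/c1ccco1>>O=C[C@H:8]1[CH2:3][C:6](F)=[CH:9][CH2:2][C@@H:1]1c1ccco1`. As drawn, from left to right, this step is a Diels-Alder reaction.

On the left stand two molecules. One is a fluorinated diene, a chain of four carbons running C2, C9, C6, C3, with double bonds at C2-C9 and C6-C3 and a fluorine on C6. C2 and C3 are its two methylene ends, and C9 carries one hydrogen. The other molecule is an aldehyde. Its double bond C1-C8 bears the formyl group on C8 and a furan ring on C1, attached through the ring carbon next to the ring oxygen, and C1 and C8 each carry one hydrogen.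

On the right stands one molecule, a cyclohexene whose ring of six carbons runs C1, C2, C9, C6, C3, C8. C2-C1 forms between one methylene end and the carbon bearing the furan ring. C3-C8 forms between the other methylene end and the carbon bearing the formyl group. C2-C9 drops to a single bond, C6-C3 drops to a single bond, C1-C8 drops to a single bond, and C9-C6 rises to a double bond. The fluorine now stands on a ring alkene carbon, and C1 and C8 are neighbouring ring atoms, each drawn with a defined configuration.

Reaction energies are differences between the separate, relaxed molecules of the two sides; all energies are electronic energies in the gas phase; the geometries come from B3LYP-D3(BJ)/def2-SVP and stay the same at both levels. The reaction energy of this step is -36.5 kcal/mol at B3LYP-D3(BJ)/def2-SVP, -28.5 kcal/mol at B3LYP-D3(BJ)/def2-TZVP, a shift of +8.0 kcal/mol. In this class, with 4,069 steps counted, the median shift is +7.6 kcal/mol, with eight of ten between +5.0 kcal/mol and +8.9 kcal/mol; this step is among those counted and lies inside that span. With a further step of this class in hand, add 7.6 kcal/mol to the value at B3LYP-D3(BJ)/def2-SVP, and the result estimates that step's reaction energy at B3LYP-D3(BJ)/def2-TZVP, with a margin of 2.6 kcal/mol (how far that span reaches from its median); that margin is on the change of level alone. Worked on this step, -36.5 kcal/mol plus 7.6 kcal/mol makes -28.9 kcal/mol; at B3LYP-D3(BJ)/def2-TZVP the calculation gives -28.5 kcal/mol; the two values lie 0.4 kcal/mol apart, inside the margin. On the same geometries the more reliable ωB97M-V/def2-TZVP gives this step a reaction energy of -40.8 kcal/mol.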